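`F[C:5]([CH:1]=[CH2:9])=[CH2:7].CC(=O)OC[CH:2]=[O:8]`

Fluorine sits on C5, an inner carbon of the diene, and C5 also carries the methylene end C7. The opposite end, C9, is the terminal carbon of the vinyl arm that starts at C1. In the other molecule, C2 is the aldehyde carbon, double-bonded to O8, and it bears the acetoxymethyl group. Drawn out, for later reference: `F[C:5]([CH:1]=[CH2:9])=[CH2:7].CC(=O)OC[CH:2]=[O:8]>>CC(=O)OC[C@H:2]1[CH2:9][CH:1]=[C:5](F)[CH2:7][O:8]1`.

As drawn, from left to right, this step is a hetero-Diels-Alder reaction of a diene with a heterodienophile.

Reading across the arrow, C9-C2 and C7-O8 are the two new bonds. C1-C5 rises to a double bond. C9-C1 drops to a single bond, C5-C7 drops to a single bond, and C2-O8 drops to a single bond. The product holds a six-membered ring made of C2, C9, C1, C5, C7 and O8.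

At the saddle point the reacting atoms form a ring of six atoms, and the arrangement is endo, with acetoxymethyl as the reference group. That saddle point and the minima on both sides were optimised at B3LYP-D3(BJ)/def2-SVP, and every other level in these notes is a single point on those geometries.

Open questions for me: how high is the barrier at the geometry's own level, how much energy separates the two sides, and how far do those numbers differ from level to level?

Unless the sentence names something else, read every energy as electronic energy at B3LYP-D3(BJ)/def2-SVP in the gas phase and every barrier as measured from the separated molecules.

Start with the saddle point: the calculation arrives at a 21.8 kcal/mol barrier at B3LYP-D3(BJ)/def2-SVP in the gas phase, in electronic energy, above the separated molecules. Across the whole step, the computed figure is a -27.6 kcal/mol reaction energy at B3LYP-D3(BJ)/def2-SVP in the gas phase, in electronic energy, between the separate, relaxed molecules of the two sides.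

Now the single points, starting with the one that keeps the basis set. For the saddle point it yields a 29.4 kcal/mol barrier at B3LYP/def2-SVP//B3LYP-D3(BJ)/def2-SVP in the gas phase, in electronic energy, above the separated molecules. Its figure for the whole step is a -20.7 kcal/mol reaction energy at B3LYP/def2-SVP//B3LYP-D3(BJ)/def2-SVP in the gas phase, in electronic energy, between the separate, relaxed molecules of the two sides. In electronic energy in the gas phase, the change from B3LYP-D3(BJ)/def2-SVP to B3LYP/def2-SVP//B3LYP-D3(BJ)/def2-SVP raises the barrier, counted from the separated molecules, by 7.6 kcal/mol.

Two single points remain, and they share one functional and differ in basis set. Take the first of them, which places the saddle point at a 26.1 kcal/mol barrier at M06-2X/6-311+G(d,p)//B3LYP-D3(BJ)/def2-SVP in the gas phase, in electronic energy, above the separated molecules. For the whole step it has a -27.9 kcal/mol reaction energy at M06-2X/6-311+G(d,p)//B3LYP-D3(BJ)/def2-SVP in the gas phase, in electronic energy, between the separate, relaxed molecules of the two sides. In electronic energy in the gas phase, the change from B3LYP-D3(BJ)/def2-SVP to M06-2X/6-311+G(d,p)//B3LYP-D3(BJ)/def2-SVP raises the barrier, counted from the separated molecules, by 4.3 kcal/mol.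

The second basis set completes the list, with a 27.4 kcal/mol barrier at M06-2X/def2-TZVP//B3LYP-D3(BJ)/def2-SVP in the gas phase, in electronic energy, above the separated molecules for the saddle point. Its entry for the whole step is a -27.2 kcal/mol reaction energy at M06-2X/def2-TZVP//B3LYP-D3(BJ)/def2-SVP in the gas phase, in electronic energy, between the separate, relaxed molecules of the two sides. In electronic energy in the gas phase, the change from B3LYP-D3(BJ)/def2-SVP to M06-2X/def2-TZVP//B3LYP-D3(BJ)/def2-SVP raises the barrier, counted from the separated molecules, by 5.6 kcal/mol.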